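As drawn, `C[C@:2]1([CH2:8][C:1]#[CH:7])N[CH2:9]1` is a three-membered ring of C2, C9 and a nitrogen that carries its own hydrogen. C2 is the quaternary corner: it bears a methyl group and the methylene carbon C8, which continues through C1 into a terminal alkyne ending at C7. The other ring carbon, C9, carries the hydrogen H9. The products are `C[C:2]1=[CH:9]N1` and `[CH2:7]=[C:1]=[CH2:8]`. To get there, C7-H9 forms, C9-H9 breaks and C2-C8 breaks. In the drawn structures C2-C9 rises to a double bond, C8-C1 rises to a double bond, and the triple bond C1-C7 drops to a double bond. The six atoms H9, C9, C2, C8, C1 and C7 make up the ring of the transition state.

From the structures alone a forecaster expected a hard fragmentation. The forecaster reasoned that the hydrogen would have to be handed to a linear alkyne carbon. It reasoned further that the three-membered product ring with an internal double bond next to the nitrogen lone pair should be costly to build. The forecaster thought the methyl group on C2 would help only mildly, and it expected a barrier above that of an ordinary fragmentation of this type. The forecaster argued that such a costly product should shift the transition state toward the product side. On the sequence, the forecaster held that the hydrogen transfer should open the event, with the old bond to H9 expected to give way ahead of the new one. It expected a single continuous passage, with no intermediate hidden along it.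

Following the path needs two conventions. For the energies, the level is B3LYP-D3(BJ)/def2-SVP in the gas phase and the energies are given in electronic energy, unless something else is named; a barrier is counted from the minimum at the reactant end of the path. For the electronic description, the charges are IAO charges and the bond orders are of Wiberg's kind, in the IAO basis.

Near the reactant end of the path, the things to look at are the distance of H9 from the alkyne terminus and the length of the exocyclic bond at C2. The calculation gives that at 4% of the stretch of the path in which the bonds change the electronic energy at B3LYP-D3(BJ)/def2-SVP in the gas phase is 24.8 kcal/mol above the minimum at the reactant end of the path, with C7-H9 at 2.02 Å (bond order 0.03), C9-H9 at 1.09 Å (0.91), C2-C8 at 1.80 Å (0.86).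

The next place to inspect is the top of the profile, with the same three bonds in view. There, the calculation gives that at 63% of that stretch the energy is 78.2 kcal/mol, with C7-H9 at 1.20 Å (bond order 0.67), C9-H9 at 1.67 Å (0.24), C2-C8 at 2.30 Å (0.27). How do the three changes compare at that point? According to the calculation, at the transition state, C7-H9, C9-H9 and C2-C8 are about equally far along.

Where each bond passes its midpoint can also be asked. The calculation finds that C2-C8 reaches half of its change at 51% of the stretch of the path in which the bonds change, and that C9-H9 reaches half of its change at 53% of that stretch. For the new bond, C7-H9 reaches half of its change at 54% of that stretch. On the sequence of the two bonds to hydrogen, the blind forecast that C9-H9 would change before C7-H9 along the path stays open: the calculation does not settle it.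

On the position of the saddle point, the forecast that the transition state would be late holds: judged by how far the bond changes have come, the transition state is late. On the form of the profile, the forecast that the path would run in one stage holds: the path runs in one stage.

The height of the climb remains. The calculation gives a barrier of 78.2 kcal/mol in electronic energy above the minimum at the reactant end of the path at B3LYP-D3(BJ)/def2-SVP in the gas phase. A single-point evaluation on the same geometries gives a barrier of 85.0 kcal/mol in electronic energy above the minimum at the reactant end of the path at ωB97M-V/def2-TZVP//B3LYP-D3(BJ)/def2-SVP in the gas phase. As to the height, the blind forecast of 58.0 kcal/mol for the barrier in electronic energy above the minimum at the reactant end of the path at B3LYP-D3(BJ)/def2-SVP in the gas phase came out 20.2 kcal/mol too low.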